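`C[O:2]/[C:9](C)=[C:4](/N)[C:6]#N`

What does replacing the methyl group on C9 by a hydroxy group do to the barrier and the transition state of the fragmentation `C[O:2]/[C:9](C)=[C:4](/N)[C:6]#N>>C[O:2][C:6]#N.C[C:9]#[C:4]N`?

The answer starts from the structures as drawn. In `C[O:2]/[C:9](C)=[C:4](/N)[C:6]#N` and `C[O:2]/[C:9](O)=[C:4](/N)[C:6]#N` the double bond C9-C4 carries four groups. C9 bears the methoxy group through O2, and C4 bears an amino group and the cyano group whose carbon is C6. The only difference is the second group on C9: methyl in the methyl member, hydroxy in the hydroxy member. In both members O2 must leave C9 and attach to C6, so C9-O2 breaks, C4-C6 breaks and O2-C6 forms. The reacting atoms form a ring of four atoms at the transition state. C9-C4 goes from the double bond drawn in the reactant to the triple bond drawn in the product `C[C:9]#[C:4]N` or `N[C:4]#[C:9]O`, and the other product in both members is `C[O:2][C:6]#N`. The varied group thus stands directly on C9, an atom that loses its bond to O2.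

The forecaster reasoned that O2 would take its bonding electrons toward C6 as it left C9. C9 should then pass through an electron-deficient state before the electrons from the C4-C6 cleavage arrived. A hydroxy group on C9 should donate a lone pair into that vacancy, and a methyl group would match it only weakly. The forecaster judged that this stabilization would outweigh the opposing effects in reactant and product. The forecaster concluded that the hydroxy member would have the lower barrier; the forecaster guessed a size for the gap as well.

Energies are given in electronic energy at ωB97M-V/def2-TZVP//B3LYP-D3(BJ)/def2-SVP in the gas phase, unless something else is named, and a barrier is counted from the minimum at the reactant end of the path. The blind forecast that the hydroxy member would have the lower barrier does not hold: the barrier in electronic energy above the minimum at the reactant end of the path at ωB97M-V/def2-TZVP//B3LYP-D3(BJ)/def2-SVP in the gas phase for the hydroxy member, 91.7 kcal/mol, is higher than that for the methyl member, 84.5 kcal/mol. On the size of the gap, the blind forecast of 4.0 kcal/mol for the gap by which the hydroxy member would lie below the other, both barriers taken in electronic energy above the minimum at the reactant end of the path at ωB97M-V/def2-TZVP//B3LYP-D3(BJ)/def2-SVP in the gas phase, came out 11.2 kcal/mol too large. In the calculation, the barrier in electronic energy above the minimum at the reactant end of the path at ωB97M-V/def2-TZVP//B3LYP-D3(BJ)/def2-SVP in the gas phase of the hydroxy member lies 7.2 kcal/mol above that of the methyl member.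

Now the two transition states, bond by bond. The bond orders are of Wiberg's kind, in the IAO basis and the charges are IAO charges, at B3LYP-D3(BJ)/def2-SVP. The group that was changed stands on C9, and C9-O2 is the bond of that atom that breaks. C9-O2 at the transition state of the methyl member, 2.01 Å, is shorter than that bond at the transition state of the hydroxy member, 2.10 Å. C4-C6 is the other bond that breaks. C4-C6 at the transition state of the hydroxy member, 1.50 Å, is shorter than that bond at the transition state of the methyl member, 1.56 Å. O2-C6 is the one bond that forms. O2-C6 at the transition state of the methyl member, 1.48 Å, and that bond at the transition state of the hydroxy member, 1.50 Å, are about the same.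

Each member's bonds can also be set against C4-C6. At the transition state of the methyl member, O2-C6 is further along than C4-C6, and at the transition state of the methyl member, C4-C6 is less advanced than C9-O2. O2-C6 is further along than C4-C6 at the transition state of the hydroxy member, and C9-O2 is further along than C4-C6 at the transition state of the hydroxy member. As to position on the path, the transition state is central in both members. Turning to the charge on O2 and C4, the charge on O2 at the transition state of the hydroxy member, -0.37 e, is more negative than that at the transition state of the methyl member, -0.33 e, and the charge on C4 at the transition state of the methyl member, 0.07 e, is more negative than that at the transition state of the hydroxy member, 0.11 e. The step ends in the two products, and the reaction energy in electronic energy between the minima at the two ends of the path at ωB97M-V/def2-TZVP//B3LYP-D3(BJ)/def2-SVP in the gas phase for the hydroxy member, 58.0 kcal/mol, is higher than that for the methyl member, 40.3 kcal/mol.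

Does the C9-O2 distance at the transition state go along with the barrier in this pair?

In this pair the lower barrier in electronic energy above the minimum at the reactant end of the path at ωB97M-V/def2-TZVP//B3LYP-D3(BJ)/def2-SVP in the gas phase goes with the shorter C9-O2 distance at the transition state.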